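Note to self, start with the ring in which the bonds change: at the saddle point of `[CH:2]#[N+:1][NH-:5].C/[N:8]=[CH:3]/CC(F)F>>C[N:8]1[CH:2]=[N:1][NH:5][C@H:3]1CC(F)F` the five reacting atoms C2, N1, N5, C3 and N8 form a ring. The step drawn here, read from left to right, is a 1,3-dipolar cycloaddition of a nitrile imine to an imine.

The nitrile imine is `[CH:2]#[N+:1][NH-:5]`, a chain of three heavy atoms. C2 carries one hydrogen and is triply bonded to N1. N1 carries the formal positive charge and is singly bonded to N5. N5 carries one hydrogen and the formal negative charge. The imine is `C/[N:8]=[CH:3]/CC(F)F`, with N8 double-bonded to C3. N8 bears a methyl group. C3 bears one hydrogen and a difluoroethyl group: a methylene carbon sits directly on C3, and the next carbon along carries the two fluorine atoms and one hydrogen. Both fluorine atoms therefore stand on the far carbon of that side chain, away from the reacting atoms.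

Now the bond changes. Two bonds form between the molecules. C2-N8 is a new bond joining the carbon end of the nitrile imine to the imine nitrogen, and N5-C3 is a new bond joining the negatively charged nitrogen end to the imine carbon. In the same step C2-N1 drops to a double bond and N8-C3 drops to a single bond. No bond breaks outright.

Inventory at the reacting atoms: hydrogen on C2, hydrogen on N5, methyl on N8, hydrogen and the difluoroethyl group on C3, and nothing on N1 beyond its ring neighbours.

The product is `C[N:8]1[CH:2]=[N:1][NH:5][C@H:3]1CC(F)F`, a five-membered ring with one double bond. Walking round it: N8 with its methyl group is bonded to C2, C2 with its hydrogen is double-bonded to N1, N1 is bonded to N5, N5 with its hydrogen is bonded to C3, and C3 closes back to N8. The formal charges of the nitrile imine are gone in this ring. C3 is now a stereocentre as drawn, carrying N8, N5, hydrogen and the methylene carbon of the side chain. The methyl group and the difluoroethyl group stand on neighbouring ring atoms.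

Energies are electronic, at B3LYP-D3(BJ)/def2-SVP in the gas phase, counted from the complex of the two partners; how far a bond has come means the share made of its change in Wiberg bond order between the path's two ends. The barrier comes to 9.2 kcal/mol, the reaction energy to -51.8 kcal/mol. At the saddle point C2-N8 measures 2.07 Å (bond order 0.32) and N5-C3 measures 2.57 Å (bond order 0.14). The 39 steps of its class, computed alike, have a median of 21% for how far the two forming bonds have come at the saddle point, and eight of ten lie between 19% and 24%; here it is 21% on the mean: this step lies inside that span. These steps split at their median reaction energy, -52.4 kcal/mol: the more downhill half has its saddle points at a median of 20%, the other half at 22%: 2 points apart, the more downhill half the less far along, but step by step the tie is weak (a correlation of +0.39 between reaction energy and progress; under +0.50): in this class the two halves do not part clearly; this step is of the less downhill half. From class to class: of the 154 classes computed alike, the third whose median reaction energies are the most downhill (-108.0 kcal/mol to -35.0 kcal/mol) has its classes' saddle points at a median of 26%, the middle third 39%, the third at the uphill end (-10.0 kcal/mol to +38.3 kcal/mol) 51%; this step's class, at -52.4 kcal/mol, is of the first third; for related steps textbooks know this direction, the more downhill the earlier the saddle point, as the Hammond postulate. In this step's class the bonds have come within 3 points of the class's median in eight of ten or more of the steps: so much to allow for on a next step of the class.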